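The forecaster could see the two structures, the bonds that change and what was asked; it could see no number of the calculation. The step as drawn is `CO[c:4]1[cH:9][cH:6]o[cH:2]1.FC(F)(F)c1cccc([CH:5]=[O:7])c1>>CO[C:4]1=[CH:9][C@@H:6]2O[C@H:2]1[C@H:5](c1cccc(C(F)(F)F)c1)[O:7]2`. As drawn, from left to right, this step is a hetero-Diels-Alder reaction of a diene with a heterodienophile. Partner A is `CO[c:4]1[cH:9][cH:6]o[cH:2]1`, which bears C2, C4, C6 and C9, and partner B is `[O:7]=[CH:5]c1cccc(C(F)(F)F)c1`, which bears C5 and O7. Two bonds form in it: C2-C5 joins a ring carbon of partner A to the carbonyl carbon of partner B, and C6-O7 joins the other ring terminus to the carbonyl oxygen. In the drawn product C4-C9 rises to a double bond and C5-O7 drops to a single bond. The methoxy group stands on C4, next to C2, and the trifluoromethyl group stands on the aryl ring that carries C5.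

The forecaster reasoned that the ring of partner A would have to surrender part of its stabilization on the way to the transition state. It reasoned that the methoxy group and the ring oxygen would make C2 the most nucleophilic carbon of the ring. The trifluoromethyl group should make C5 more electrophilic. The forecaster inferred that C2-C5 would therefore be the short partial bond at the transition state. It expected C6-O7 to stay long, since the carbonyl oxygen should be a weak nucleophile toward C6. The forecaster concluded that one short bond and one long bond would make the transition state central. The forecaster judged that partial charge transfer, the surrendered stabilization and the modest reactivity of a carbonyl would fix the height of the barrier.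

For the energies that now enter, unless something else is named, an energy here is an enthalpy at ωB97M-V/def2-TZVP on geometries from B3LYP-D3(BJ)/def2-SVP in the gas phase and a barrier is counted from the separated molecules. The cost of reaching the saddle point comes in first. The electronic distortion energy of partner B at B3LYP-D3(BJ)/def2-SVP in the gas phase, 19.9 kcal/mol, is smaller than that of partner A, 29.4 kcal/mol. Set against this cost stands an electronic interaction energy of -34.9 kcal/mol between the two distorted partners at the transition state at B3LYP-D3(BJ)/def2-SVP in the gas phase.

Turning to the frontier orbitals, the calculation has the HOMO of partner A at -5.8 eV at B3LYP-D3(BJ)/def2-SVP and the LUMO of partner B at -2.3 eV at B3LYP-D3(BJ)/def2-SVP. The other pairing has the HOMO of partner B at -7.5 eV at B3LYP-D3(BJ)/def2-SVP and the LUMO of partner A at 0.3 eV at B3LYP-D3(BJ)/def2-SVP. The gap from the HOMO of partner A to the LUMO of partner B at B3LYP-D3(BJ)/def2-SVP, 3.4 eV, is smaller than the gap from the HOMO of partner B to the LUMO of partner A at B3LYP-D3(BJ)/def2-SVP, 7.7 eV. For charge and bond order alike, bond orders are Wiberg bond orders in the IAO basis and charges are IAO charges, at B3LYP-D3(BJ)/def2-SVP. Partner A has given up 0.35 e of charge at the transition state, and partner B has taken up 0.35 e of charge at the transition state.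

How high is the climb? One figure is a barrier of 14.5 kcal/mol above the separated molecules, in electronic energy at B3LYP-D3(BJ)/def2-SVP in the gas phase. The enthalpy figure is a barrier of 17.1 kcal/mol above the separated molecules, in enthalpy at ωB97M-V/def2-TZVP//B3LYP-D3(BJ)/def2-SVP in the gas phase. The blind forecast of 23.0 kcal/mol for the barrier in enthalpy above the separated molecules at ωB97M-V/def2-TZVP//B3LYP-D3(BJ)/def2-SVP in the gas phase came out 5.9 kcal/mol too high. Across the whole step, the calculation arrives at a reaction energy that comes to -2.1 kcal/mol between the separate, relaxed molecules of the two sides, in enthalpy at ωB97M-V/def2-TZVP//B3LYP-D3(BJ)/def2-SVP in the gas phase.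

The saddle point is endo, and its reacting atoms form a ring of six atoms. For the carbon-carbon bond, the optimised structure has C2-C5 at 1.86 Å at the transition state. The forecast of 2.03 Å for C2-C5 came out 0.17 Å too long. The carbon-oxygen bond appears in the same structure as C6-O7 at 2.01 Å. The forecast of 2.50 Å for C6-O7 came out 0.49 Å too long.

How far have the bonds come? Within partner A the saddle point has a bond order of 1.48 for C4-C9, a bond order of 1.12 for C2-C4 and a bond order of 1.27 for C9-C6. The carbonyl of partner B stands at a bond order of 1.32 for C5-O7. The bond order of C2-C5 at the transition state, 0.60, is larger than that of C6-O7, 0.37. C2-C5 has made 65% of its change in bond order at the transition state, and C6-O7 has made 40% of its change in bond order. At the transition state, C2-C5 is further along than C6-O7. On average the two forming bonds stand at 53% of their change in bond order at the transition state, and the calculation has a synchronicity of 0.77 at the transition state. Along the path the bonds change in one stage. The blind forecast that the transition state would be central holds: the saddle point is central.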